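`CC(=O)c1cccc(-[c:7]2[n:2][s:4][c:8](=O)[o:3]2)c1>>CC(=O)c1cccc([C:7]#[N+:2][S-:4])c1.O=[C:8]=[O:3]`

`CC(C)(C)c1cccc(-[c:7]2[n:2][s:4][c:8](=O)[o:3]2)c1>>CC(C)(C)c1cccc([C:7]#[N+:2][S-:4])c1.O=[C:8]=[O:3]`

Each of the two reactions drawn here, read from left to right, is a loss of carbon dioxide from a 1,3,4-oxathiazol-2-one to a nitrile sulfide.

The acetyl member and the tert-butyl member share one core: a benzene ring carrying a five-membered heterocycle made of two carbons, one nitrogen, one sulfur and one oxygen. Going round the heterocycle, the atoms run C7, N2, S4, C8, O3 and back to C7. C7 is the carbon joined to the benzene ring, and it is double-bonded to N2. C8 sits between S4 and O3 and carries a carbonyl oxygen. In each member, two ring bonds break: C7-O3 and S4-C8. That opens the ring in two places and splits it into two pieces. No new bond joins atoms that started apart. On one piece, C7-N2 rises to a triple bond, and N2 stays attached to the sulfur, with a positive charge drawn on N2 and a negative charge on S4. On the other piece, C8-O3 rises to a double bond.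

The one thing changed is the group on the benzene ring. The acetyl member has a ring-bound carbonyl carbon carrying a methyl; the tert-butyl member has a ring-bound carbon carrying three methyls. Each group stands meta to the ring carbon bearing C7, with one ring carbon between them, so it sits further off from the reacting atoms, beyond the atoms next to them. The products are the aryl nitrile sulfide, with that group in place, and carbon dioxide, built from C8, O3 and the carbonyl oxygen.

Electronic energy and the level B3LYP-D3(BJ)/def2-SVP apply to every barrier here; each structure is the one optimised in the gas phase, with the solvent model added by a single-point calculation; no lower barrier is named where the two lie within 1.0 kcal/mol; the zero of both barriers is the reactant at its lowest located minimum.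

The barriers in the gas phase are 34.7 kcal/mol for the acetyl member and 33.3 kcal/mol for the tert-butyl member: the tert-butyl member has the lower barrier, by 1.4 kcal/mol.

In a conductor-like polarizable continuum model of acetonitrile, the acetyl member has a barrier of 33.3 kcal/mol and the tert-butyl member one of 32.0 kcal/mol: the two lie 1.3 kcal/mol apart, and the tert-butyl member has the lower barrier.

The change from the gas phase to the conductor-like model of acetonitrile moves the acetyl member's barrier by -1.4 kcal/mol and the tert-butyl member's by -1.3 kcal/mol; with its sign, as the tert-butyl member's barrier less the acetyl member's, the gap reads -1.4 kcal/mol and then -1.3 kcal/mol: a move of 0.1 kcal/mol.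

Over 189 counted pairs, made of 157 reactions of this class, a gap moves by 0.5 kcal/mol in the median where a barrier moves by 1.1 kcal/mol (sizes alone), and by 1.3 kcal/mol or less in eight pairs of ten; 73 of the pairs have a gap that is called in the gas phase: in the conductor-like model of acetonitrile the order is kept in 51 of these, turned round in none and too close to call in 22; this pair is one of those counted.

Should a further pair of this class come up, take the gap in the gas phase as the estimate of the gap in the conductor-like model of acetonitrile, usually to within 1.3 kcal/mol; a single barrier is another matter: its median move, 1.1 kcal/mol, is at least twice the gap's, 0.5 kcal/mol; these numbers leave aside how near the continuum model comes to the truth.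

This pair's gap moves by 0.1 kcal/mol, within the allowance of 1.3 kcal/mol; the pair's order holds: the tert-butyl member has the lower barrier in the gas phase and in the conductor-like model of acetonitrile.

How often such an estimate holds was counted on some computed cases of the class; for further cases it may hold less often.

On the same geometries the more reliable ωB97M-V/def2-TZVP gives gas-phase barriers of 42.3 kcal/mol for the acetyl member and 40.8 kcal/mol for the tert-butyl member.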